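`CC(C)(C)O/[C:8]([CH:2]=[CH2:3])=[CH:9]/[CH:10]=[CH:4]\[CH3:11]>>CC(C)(C)O[C:8](=[CH:2]/[CH3:3])/[CH:9]=[CH:10]\[CH:4]=[CH2:11]`

`Clc1cccc(/[C:8]([CH:2]=[CH2:3])=[CH:9]/[CH:10]=[CH:4]\[CH3:11])c1>>Clc1cccc([C:8](=[CH:2]/[CH3:3])/[CH:9]=[CH:10]\[CH:4]=[CH2:11])c1`

Each of the two reactions drawn here, read from left to right, is a [1,7]-sigmatropic hydrogen shift.

The single change between the two structures is the group on C8: the tert-butoxy member carries a tert-butoxy group there, bound through its oxygen, and the 3-chlorophenyl member carries a 3-chlorophenyl group, a six-membered carbon ring bearing one chlorine, bound through a ring carbon. The rest of the two reactants is identical. Each is a conjugated triene on a chain of seven carbons, running C3, C2, C8, C9, C10, C4, C11, with a terminal methylene at C3 and a methyl group at C11. In both members one bond breaks and one forms: H11-C11 breaks and H11-C3 forms, which carries H11 from one end of the chain to the other. In the same step C2-C3, C9-C8 and C4-C10 each drop to a single bond, and C8-C2, C10-C9 and C11-C4 each rise to a double bond. C8 is neither of the two carbons that exchange H11, and it stands next to neither: C2 lies between it and C3, and C9, C10 and C4 lie between it and C11. The products are again trienes, with a methyl group at C3, a terminal methylene at C11 and the varied group on C8.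

The barriers are given in electronic energy, in the gas phase; a barrier means, for both members, the height above the reactant at its lowest located minimum; each structure is the one optimised at B3LYP-D3(BJ)/def2-SVP, whatever the level of its energy; a gap is called only where it is larger than 1.0 kcal/mol.

The tert-butoxy member's barrier stands at 22.9 kcal/mol and the 3-chlorophenyl member's at 21.8 kcal/mol at B3LYP-D3(BJ)/def2-SVP; the gap is 1.1 kcal/mol, and the lower barrier is the 3-chlorophenyl member's.

At ωB97M-V/def2-TZVP the barrier is 28.4 kcal/mol for the tert-butoxy member and 27.8 kcal/mol for the 3-chlorophenyl member; with 0.6 kcal/mol between the two, the barriers are too close to call.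

Between B3LYP-D3(BJ)/def2-SVP and ωB97M-V/def2-TZVP the two barriers move by +5.5 kcal/mol (the tert-butoxy member) and +6.0 kcal/mol (the 3-chlorophenyl member): the gap (the 3-chlorophenyl member's barrier less the tert-butoxy member's) goes from -1.1 kcal/mol to -0.6 kcal/mol and so moves by 0.5 kcal/mol.

Across 164 counted pairs of 66 reactions in this class, the sizes of the moves have these medians: 6.2 kcal/mol for a barrier, 0.5 kcal/mol for a gap; for eight of ten gaps the move is 0.8 kcal/mol or less; counted over the 102 pairs whose gap is called at B3LYP-D3(BJ)/def2-SVP: the same order at ωB97M-V/def2-TZVP in 79, the other order in none, too close to call in 23; the count takes in this pair too.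

As for a further pair of this class, what the gap is at B3LYP-D3(BJ)/def2-SVP serves as the estimate at ωB97M-V/def2-TZVP, and eight of ten stay within 0.8 kcal/mol of that; a single barrier is another matter: its median move, 6.2 kcal/mol, is at least twice the gap's, 0.5 kcal/mol; none of these numbers says how accurate either level is.

For this pair the gap's move is 0.5 kcal/mol: within the 0.8 kcal/mol that covers eight cases of ten; and the order that is called at B3LYP-D3(BJ)/def2-SVP cannot be called at ωB97M-V/def2-TZVP.

How often such an estimate holds was counted on some computed cases of the class; for further cases it may hold less often.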